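Let us take this case from the side of the forecaster. What could it see? Only the drawn structures, the list of bonds that change, and the question asked. It saw no energy, no length and no geometry of the saddle point.

Here is the step: `C[C:9](C)(C)[CH2:3][N:2]=[O:8]>>C[C:9](C)(C)[N+:2]([O-:8])=[CH2:3]`. Read it off the drawing with me. In the reactant `C[C:9](C)(C)[CH2:3][N:2]=[O:8]` the quaternary carbon C9 is bonded to the methylene carbon C3, and C3 is bonded to the nitroso nitrogen N2. In the product `C[C:9](C)(C)[N+:2]([O-:8])=[CH2:3]` C9 is bonded to N2. So C9-N2 forms and C9-C3 breaks. C3-N2 rises to a double bond, and N2-O8 drops to a single bond, with a formal positive charge on N2 and a formal negative charge on O8. The three reacting atoms C9, C3 and N2 make a ring of three at the transition state.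

How did the forecaster reason toward a barrier? It reasoned that the three methyl groups on the migrating carbon could take up positive charge at the bridging centre, and it thought that this would ease the shift. The forecaster argued, mistakenly, that the methylene carbon would have nothing beside it to absorb electron density; in fact the adjacent nitroso group is a π acceptor. It thought that the lone pair on nitrogen would have to reorganise as well. The forecaster concluded that an alkyl shift of this kind in a neutral molecule should be costly.

And the look of the transition state? The forecaster pictured the migrating carbon bridging the two atoms, with both partial bonds expected to be comparably developed. It reasoned that the product should be the more stable side, so the transition state should not be late. The forecaster expected the forming bond to nitrogen to be the shorter of the two partial bonds, since it thought nitrogen the smaller atom.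

Now to the calculation, geometry before energy. The saddle point shows lengths of 2.25 Å for C9-N2 and 2.41 Å for C9-C3 at the transition state. A word on terms: by bond order is meant the Wiberg bond order in the IAO basis, by charge the IAO charge, at B3LYP-D3(BJ)/def2-SVP on the data set's geometries. On how far each of the two has changed: C9-N2 stands at 25% of its change in bond order at the transition state, and C9-C3 stands at 68% of its change in bond order. The calculation gives a bond order of 1.46 for C3-N2 and a bond order of 1.46 for N2-O8.

How high is the saddle point? A convention is needed here: energies are given in electronic energy at B3LYP-D3/TZVP in the gas phase, unless something else is named, and a barrier is counted from the reactant as the data set optimised it on its own. The saddle point and the energies, at B3LYP-D3/TZVP, come from the RGD1 data set, which assigned the saddle point to this reaction with a trained classifier and reports no path followed from it at a DFT level; ours, on the data set's geometries, are the bond orders and charges, at B3LYP-D3(BJ)/def2-SVP. The calculation gives a barrier of 48.9 kcal/mol in electronic energy at B3LYP-D3/TZVP in the gas phase (above the reactant as the data set optimised it on its own). For the two sides it gives a reaction energy in electronic energy at B3LYP-D3/TZVP in the gas phase (between the molecules of the two sides, each as the data set optimised it on its own) that comes to -5.5 kcal/mol. For the way back it gives a reverse barrier of 54.4 kcal/mol in electronic energy at B3LYP-D3/TZVP in the gas phase (above the product as the data set optimised it on its own).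

Now the verdicts, item by item. On the energy: the blind forecast of 45.0 kcal/mol for the barrier in electronic energy at B3LYP-D3/TZVP in the gas phase (above the reactant as the data set optimised it on its own) was 3.9 kcal/mol too low. On the position of the saddle point: the blind forecast that the transition state would be central holds: this is a central transition state. On the forming bond: the blind forecast of 1.95 Å for C9-N2 at the transition state was 0.30 Å too short. On the breaking bond: the forecast of 2.05 Å for C9-C3 was 0.36 Å too short.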